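How far along its path does the saddle point of this step lie, and how does that compare with other steps of its kind?

Let us start with what the drawing carries at its reacting atoms, and take it slowly: `COC(=O)[C:7](C#N)=[N+:5]=[N-:2].CC(=O)O[CH:4]=[CH2:6]>>COC(=O)[C@:7]1(C#N)[N:5]=[N:2][CH2:6][C@@H:4]1OC(C)=O`. The step drawn here, read from left to right, is a 1,3-dipolar cycloaddition of a diazo compound to an alkene.

The diazo compound stands on the left. Its carbon, C7, carries two groups besides the nitrogen chain: a methyl ester group and a cyano group. No hydrogen sits on C7. Next to it comes N5, drawn with a formal plus charge, and at the end of the chain comes N2, drawn with a formal minus charge and bonded to N5 alone. The partner on the right is vinyl acetate, and its two alkene carbons differ. C4 carries one hydrogen and the acetate oxygen, which places the acetoxy group directly on a reacting atom. C6 is a methylene end with two hydrogens and no other group.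

Now pair the ends. Two new bonds form in the same step. C7-C4 forms between the carbon with the ester and cyano groups and the carbon with the acetoxy group. N2-C6 forms between the terminal nitrogen and the methylene end. Every atom of both molecules is found again in the product. C7-N5 drops to a single bond, and C4-C6 drops to a single bond. N5-N2 is drawn double on both sides of the arrow, and in the product neither nitrogen carries a formal charge.

Count the neighbours as a check. In the product C7 is bonded to the ester carbon, the cyano carbon, N5 and C4. C4 is bonded to the acetate oxygen, one hydrogen, C7 and C6. C6 keeps its two hydrogens and is bonded to C4 and N2. Walk round the product from C7 through N5, N2, C6 and C4 and you return to C7: that is a five-membered ring, with the acetoxy group on the ring atom next to the one that holds the ester and cyano groups. At the saddle point the reacting atoms C7, N5, N2, C6 and C4 form a ring of five atoms.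

At B3LYP-D3(BJ)/def2-SVP in the gas phase: electronic energies, counted from the complex of the two partners; a bond's progress is the share made of its change in Wiberg bond order between the path's two ends. 25.0 kcal/mol up to the saddle point, -10.7 kcal/mol from end to end of the path. The saddle point in numbers: C7-C4 2.30 Å (bond order 0.32) and N2-C6 2.01 Å (bond order 0.47). The 657 steps of its class, computed alike, have a median of 34% for how far the two forming bonds have come at the saddle point, and eight of ten lie between 27% and 39%; here it is 40% on the mean: this step lies at the upper edge of that span, within a point of its end. Of these steps the half with a reaction energy of -23.3 kcal/mol or under has its saddle points at a median of 32%, the other half at 37%: in this class the bonds have come less far at the saddle points of the more downhill steps; this step is of the less downhill half. The 87 classes computed alike, cut in three by their median reaction energies: in the most downhill third (-107.9 kcal/mol to -31.5 kcal/mol) the classes' saddle points lie at a median of 27%, in the middle third at 39%, in the third at the uphill end (-9.5 kcal/mol to +39.7 kcal/mol) at 51%; this step's class, at -23.3 kcal/mol, is of the middle third; for related steps textbooks know this direction, the more downhill the earlier the saddle point, as the Hammond postulate. A next step of this step's class has 7 points to allow for around the class's median: eight of ten or more of its steps keep within that; less far the more downhill that next step is. For steps of this kind the more reliable ωB97M-V/def2-TZVP puts the reaction energy about 8 kcal/mol lower than B3LYP-D3(BJ)/def2-SVP does, which would make it about -19 kcal/mol for this step. At ωB97M-V/def2-TZVP the median reaction energy for this step's class would be about -31 kcal/mol in place of -23.3 kcal/mol.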